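Student: How close can somebody get to this step's barrier and transition state from the drawn structures alone?

Tutor: Let us begin with what the forecaster could see, and what not. It had the structures, the bonds that change, the level, the medium and the question. It had no number of the calculation. So start where it started, with the reaction as drawn: `c1ccc([C:2]#[N+:8][S-:1])cc1.C/[CH:7]=[CH:5]\c1ccco1>>C[C@@H:7]1[C:2](c2ccccc2)=[N:8][S:1][C@@H:5]1c1ccco1`.

The step drawn here, read from left to right, is a 1,3-dipolar cycloaddition of a nitrile sulfide to an alkene.

Now name the two molecules: partner A is `[S-:1][N+:8]#[C:2]c1ccccc1`, which bears S1, C2 and N8, and partner B is `C/[CH:7]=[CH:5]\c1ccco1`, which bears C5 and C7.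

Read the left side atom by atom. In partner A, C2 carries the phenyl ring and is triply bonded to N8. N8 carries the terminal S1, with a positive formal charge on N8 and a negative one on S1. In partner B, a double bond joins C7 and C5. C7 carries a methyl group and C5 carries the furan ring. Now read the right side. C2-C7 forms and S1-C5 forms, so these two new bonds close a ring through N8. C7-C5 drops to a single bond, and C2-N8 is drawn double on the right. The product holds a five-membered ring.

Next, follow the forecaster's thoughts. The forecaster pictured C2 as the electrophilic end of partner A. It expected that end to reach toward C7, and it guessed a distance for C2-C7 from that picture. The forecaster reasoned that the large sulfur would keep even its final bond long. It expected S1-C5 to stay outside bonding distance at the transition state. The forecaster concluded that both forming bonds should stay long against their final values, so the transition state should lie early on the path. The barrier came from a separate line of thought. The forecaster judged the electronic match of an unstabilized dipole and an electron-rich alkene to be decent. It expected the phenyl conjugation on C2 to stay in place and the furan ring to give up only part of its conjugation. It assumed that the complex of the two partners would have to be loosened at the start.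

Now take the calculation, one question at a time. What does the saddle point look like? The calculation locates one with a single imaginary frequency of 358i cm-1, and the path runs in one stage. In that motion, C2-C7 makes up 81% of the stretching of the two forming bonds in the imaginary mode, and S1-C5 makes up 19% of the stretching of the two forming bonds in the imaginary mode.

How far apart do the carbon ends stand? The optimised structure has C2-C7 at 2.19 Å at the transition state. The forecast of 2.15 Å for C2-C7 was 0.04 Å too short, which counts as a hit.

And the sulfur end? Here the computed structure has S1-C5 at 2.86 Å. The forecast of 2.55 Å for S1-C5 was 0.31 Å too short.

For a yardstick, look at the finished ring, which has C2-C7 at 1.53 Å at the product end of the path and S1-C5 at 1.87 Å.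

Distances alone leave one question open, so we turn to bond orders. One convention comes in here: charges are IAO charges and bond orders are Wiberg bond orders in the IAO basis, at B3LYP-D3(BJ)/def2-SVP.

Back at the saddle point, the calculation has a C2-C7 bond order of 0.32 at the transition state and an S1-C5 bond order of 0.20. The old multiple bonds carry a C2-N8 bond order of 2.10 and a C7-C5 bond order of 1.52. Set against the whole path, C2-C7 stands at 33% of its change in bond order, and S1-C5 stands at 22% of its change in bond order. On average the two forming bonds stand at 27% of their change in bond order. On the look of the transition state, the blind forecast that the transition state would be early holds: the transition state is early.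

What about the frontier orbitals of the separate partners? Here the gap from the HOMO of partner B to the LUMO of partner A at B3LYP-D3(BJ)/def2-SVP, 3.7 eV, is smaller than the gap from the HOMO of partner A to the LUMO of partner B at B3LYP-D3(BJ)/def2-SVP, 5.0 eV.

That leaves the energies. Energies are given in electronic energy at ωB97M-V/def2-TZVP//B3LYP-D3(BJ)/def2-SVP in the gas phase and a barrier is counted from the complex of the two partners, unless something else is named.

Over the whole step, the calculation arrives at a -38.2 kcal/mol reaction energy in electronic energy between the minima at the two ends of the path at ωB97M-V/def2-TZVP//B3LYP-D3(BJ)/def2-SVP in the gas phase. The climb to the saddle point comes out as a barrier of 21.6 kcal/mol in electronic energy above the complex of the two partners at ωB97M-V/def2-TZVP//B3LYP-D3(BJ)/def2-SVP in the gas phase. The blind forecast of 18.0 kcal/mol for the barrier in electronic energy above the complex of the two partners at ωB97M-V/def2-TZVP//B3LYP-D3(BJ)/def2-SVP in the gas phase was 3.6 kcal/mol too low.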